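How does the ring in `C[Si](C)(C)[C:3]1=[CH:1][C@H:7](C)[C:8](=[O:9])[CH2:2]1>>C[Si](C)(C)[C:3](/[CH:1]=[CH:7]\C)=[CH2:2].[C-:8]#[O+:9]` come apart, and how high is the barrier on the way?

Start with the bonds. C7-C8 breaks and C2-C8 breaks: these are the two bonds that tie the carbonyl carbon C8 into the ring. Nothing forms between atoms that were apart in the reactant. What remains is a change of order in four bonds. C7-C1 rises to a double bond, C3-C2 rises to a double bond, C1-C3 drops to a single bond, and C8-O9 rises to a triple bond. Keep the tally as you read them: two bonds lost and one drop in order on one side, three rises in order on the other, so the count of bonds stays even.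

Now look at the reactant, `C[C@H:7]1[CH:1]=[C:3]([Si](C)(C)C)[CH2:2][C:8]1=[O:9]`. It holds a five-membered ring of C3, C1, C7, C8 and C2. C3 carries the trimethylsilyl group, C7 carries a methyl group and a hydrogen, C2 is a methylene, and C8 carries the carbonyl oxygen O9. C8 stands between C7 and C2, and C1-C3, the ring's double bond, lies opposite C8. Take C8 and O9 out of that ring and a chain of four carbons remains: C2, C3, C1, C7. Its two ends, C2 and C7, are the atoms that were bonded to C8. Each end takes up a double bond to its neighbour, and C1-C3, between the two inner atoms, drops to a single bond.

The chain is the diene `[CH2:2]=[C:3](/[CH:1]=[CH:7]\C)[Si](C)(C)C`. The trimethylsilyl group stays on C3, the methyl group stays on C7, C2 is a methylene end, and the methyl group stands cis to C3 across C7-C1. The fragment that leaves is carbon monoxide, `[C-:8]#[O+:9]`, drawn with a formal minus charge on C8 and a formal plus charge on O9. All of these changes belong to one step.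

How high is the saddle point between the ring and these two products?

No structure was relaxed in a solvent: each number there rests on single points at the gas-phase geometries and is set against the gas phase; energies are electronic, at B3LYP-D3(BJ)/def2-SVP, the barrier counted from the minimum at the reactant end of the path; 0.5 kcal/mol or less counts as about the same. The calculation gives this step a barrier of 56.8 kcal/mol in the gas phase. In acetonitrile the conductor-like model raises the barrier by 2.0 kcal/mol and SMD raises it by 3.3 kcal/mol. In toluene the conductor-like model raises the barrier by 1.1 kcal/mol and SMD raises it by 2.6 kcal/mol. Of the two solvents in the conductor-like model, acetonitrile gives the higher barrier, by 0.9 kcal/mol. The charges are IAO charges. The labelled atoms are the five ring carbons C1, C2, C3, C7 and C8 with the oxygen O9, and at them C7-C8 and C2-C8 break, C7-C1 and C3-C2 rise to double bonds, C1-C3 drops to a single bond and C8-O9 rises to a triple bond. At the transition state the labelled atoms bear 0.42 e less charge, signs aside, than at the reactant end of the path. In every 100 steps computed alike whose labelled atoms bear over 0.10 e less charge, signs aside, at the transition state, acetonitrile in the conductor-like model lowers the barrier in 31, raises it in 34 and leaves it about the same in 35: this step belongs to the 34 with the higher barrier; in SMD acetonitrile raises this step's barrier.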